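Start with the groups, and read them off the reaction as drawn: `[N-:2]=[N+:7]=[O:3].CC(=O)OC[C:6]1=[CH:8]CCC1>>CC(=O)OC[C@:6]12CCC[C@H:8]1[O:3][N:7]=[N:2]2`. The step drawn here, read from left to right, is a 1,3-dipolar cycloaddition of nitrous oxide to an alkene. What is the alkene here? It is a five-membered carbon ring with one double bond, between C6 and C8, and three methylene groups complete the ring. What sits on those two carbons? C6 bears no hydrogen. It carries a side chain, a methylene group whose oxygen belongs to an acetate ester, and it is bonded to one ring methylene. C8 bears one hydrogen and is bonded to another ring methylene, and it has no substituent beyond the ring. The ester group therefore stands one atom away from C6.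

And nitrous oxide? You have a chain of three atoms, N2, N7 and O3, drawn with double bonds from N7 to each neighbour. N7, in the middle, carries the formal positive charge, N2 at the end carries the formal negative charge, and O3 carries none.

Which atom bonds to which carbon? O3 bonds to C8, the carbon with the hydrogen: the O3-C8 bond forms. N2 bonds to C6, the carbon with the side chain: the N2-C6 bond forms. That makes two new bonds, and no atom leaves either molecule. What becomes of the double bonds? O3-N7 drops to a single bond, and C8-C6 drops to a single bond. The link between the two nitrogens is drawn double on both sides of the arrow.

The product holds a new ring, closed through C6, N2, N7, O3 and C8, which shares C6 and C8 with the carbon ring. C6 now bears N2 beside its side chain, C8 bears O3 beside its hydrogen, and the structure is drawn with no formal charge.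

B3LYP-D3(BJ)/def2-SVP, gas phase, for energies, geometries and harmonic frequencies alike; in this class two molecules meet at the saddle point, and both barriers count from the separated molecules. Zero-point energy is what a molecule's vibrations keep at absolute zero; a barrier takes in its change from starting point to saddle point. The barrier goes from 19.6 kcal/mol in electronic energy to 20.5 kcal/mol with zero-point energy: by +0.9 kcal/mol. 76 reactions counted for the class: a median correction of +0.8 kcal/mol, four in five between +0.5 kcal/mol and +1.1 kcal/mol. Among these reactions a correction of +0.8 kcal/mol brought the electronic barrier to the one with zero-point energy, within a margin of 0.3 kcal/mol, in at least four cases in five. 19.6 kcal/mol plus 0.8 kcal/mol makes 20.4 kcal/mol; computed: 20.5 kcal/mol; the gap, 0.1 kcal/mol, lies inside the margin.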